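Question: how high is the barrier for the ring closure between `C[N-:1][N+:5]#[C:6]C(F)(F)F` and `[CH2:7]=[C:4](C)CO`, and what does that figure depend on?

Answer. As drawn, N1 carries a methyl group and the formal negative charge, N5 bears the formal positive charge, and C6 holds the trifluoromethyl group. In the alkene, C4 carries a methyl and a hydroxymethyl group, while C7 is a plain methylene end. The whole change is `C[N-:1][N+:5]#[C:6]C(F)(F)F.C[C:4](CO)=[CH2:7]>>C[N:1]1[N:5]=[C:6](C(F)(F)F)[CH2:7][C@:4]1(C)CO`. C6-C7 forms and N1-C4 forms, so a ring closes. The reacting atoms make a ring of five atoms at the transition state, and C4 becomes a quaternary stereocentre in the product `CN1N=C(C(F)(F)F)C[C@]1(C)CO`.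

The forecaster reasoned that a dipole of this kind is reactive and that the trifluoromethyl group should make C6 electrophilic. It reasoned that the substituents on C4 would cost something but would count for little at the saddle point. A small climb was therefore expected. For the reaction energy, the forecaster argued that trading pi bonds for two sigma bonds should release a great deal of energy, and it thought that the quaternary centre would temper this slightly.

A convention comes before any energy: unless something else is named, an energy here is an electronic energy at ωB97M-V/def2-TZVP on geometries from B3LYP-D3(BJ)/def2-SVP in the gas phase, and a barrier is counted from the separated molecules. For this saddle point the calculation finds a barrier of 6.7 kcal/mol in electronic energy above the separated molecules at ωB97M-V/def2-TZVP//B3LYP-D3(BJ)/def2-SVP in the gas phase. On the height of the climb: the blind forecast of 9.0 kcal/mol for the barrier in electronic energy above the separated molecules at ωB97M-V/def2-TZVP//B3LYP-D3(BJ)/def2-SVP in the gas phase lies 2.3 kcal/mol over the calculated value. The energy change of the whole step is a reaction energy of -74.8 kcal/mol in electronic energy between the separate, relaxed molecules of the two sides at ωB97M-V/def2-TZVP//B3LYP-D3(BJ)/def2-SVP in the gas phase. The blind forecast of -55.0 kcal/mol for the reaction energy in electronic energy between the separate, relaxed molecules of the two sides at ωB97M-V/def2-TZVP//B3LYP-D3(BJ)/def2-SVP in the gas phase lies 19.8 kcal/mol over the calculated value.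

The same geometries can be evaluated at other levels: with the saddle point and the minima on both sides kept as optimised at B3LYP-D3(BJ)/def2-SVP, the barrier in electronic energy above the separated molecules in the gas phase comes to 1.0 kcal/mol at B3LYP-D3(BJ)/def2-SVP, 9.4 kcal/mol at B3LYP/6-31G(d), 5.5 kcal/mol at M06-2X/6-311+G(d,p), 8.3 kcal/mol at M06-2X/def2-TZVP and 6.7 kcal/mol at ωB97M-V/def2-TZVP. Each may be stated as a shift against the geometry's own level. Set against B3LYP-D3(BJ)/def2-SVP, B3LYP/6-31G(d)//B3LYP-D3(BJ)/def2-SVP raises the barrier, counted from the separated molecules, by 8.4 kcal/mol, both in electronic energy in the gas phase. Set against B3LYP-D3(BJ)/def2-SVP, M06-2X/6-311+G(d,p)//B3LYP-D3(BJ)/def2-SVP raises the barrier, counted from the separated molecules, by 4.5 kcal/mol, both in electronic energy in the gas phase. Finally, set against B3LYP-D3(BJ)/def2-SVP, M06-2X/def2-TZVP//B3LYP-D3(BJ)/def2-SVP raises the barrier, counted from the separated molecules, by 7.3 kcal/mol, both in electronic energy in the gas phase.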